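Here is the step on the board today: `C[C:3]#[N+:5][S-:1].C[C:7](c1ncco1)=[O:9]>>C[C:3]1=[N:5][S:1][C@@:7](C)(c2ncco2)[O:9]1`. What can you read off before anything moves? C3 carries a methyl group and is triple-bonded to N5. N5 bears a formal positive charge and is bonded to S1, which bears a formal negative charge. On the other side, C7 is double-bonded to O9 and carries a methyl group and a ring. That ring has five atoms, among them one nitrogen and one oxygen, and the ring carbon attached to C7 sits between those two. Partner A is `C[C:3]#[N+:5][S-:1]`, which bears S1, C3 and N5, and partner B is `C[C:7](=[O:9])c1ncco1`, which bears C7 and O9.

The step drawn here, read from left to right, is a 1,3-dipolar cycloaddition of a nitrile sulfide to a carbonyl group.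

Now compare the two sides of the arrow. Two bonds form, C3-O9 and S1-C7, and the new ring has five atoms. C3-N5 drops to a double bond and O9-C7 drops to a single bond. That leaves you with questions. How long are the new bonds at the transition state? How far has each come? Which partner gives up charge? What does it cost to bend each partner into shape, and how high is the barrier?

Take the lengths. The optimised transition state has lengths of 1.91 Å for C3-O9 and 2.62 Å for S1-C7 at the transition state. Compare the product end of the path, with a C3-O9 distance of 1.37 Å at the product end of the path and an S1-C7 distance of 1.90 Å.

How far has each bond come? A word on terms: bond orders are Wiberg bond orders in the IAO basis and charges are IAO charges, at B3LYP-D3(BJ)/def2-SVP. The bond order of C3-O9 at the transition state, 0.34, and that of S1-C7, 0.31, are about the same. C3-O9 has made 33% of its change in bond order at the transition state, and S1-C7 has made 35% of its change in bond order. And the two old bonds? There you see a C3-N5 bond order of 2.22 and an O9-C7 bond order of 1.47. Where does this place the saddle point between the two ends? The transition state is early, and along the path the bonds change in one stage.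

Which way does charge go? Partner A has given up 0.14 e of charge at the transition state, and partner B has taken up 0.14 e of charge at the transition state. Look at S1, where the calculation has a charge of -0.16 e on S1 at the reactant end of the path beside a charge of -0.03 e on S1 at the transition state.

Now you need energies. For these, the level is ωB97M-V/def2-TZVP//B3LYP-D3(BJ)/def2-SVP in the gas phase and the energies are given in electronic energy, unless something else is named; a barrier is counted from the separated molecules. What does the bending cost? The electronic distortion energy of partner A at B3LYP-D3(BJ)/def2-SVP in the gas phase, 19.8 kcal/mol, is larger than that of partner B, 6.4 kcal/mol. Against that cost stands an electronic interaction energy of -25.4 kcal/mol between the two distorted partners at the transition state at B3LYP-D3(BJ)/def2-SVP in the gas phase.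

How high is the climb, then? The calculation gives a 4.2 kcal/mol barrier in electronic energy above the separated molecules at ωB97M-V/def2-TZVP//B3LYP-D3(BJ)/def2-SVP in the gas phase. And where does the step end? It ends at a -37.5 kcal/mol reaction energy in electronic energy between the separate, relaxed molecules of the two sides at ωB97M-V/def2-TZVP//B3LYP-D3(BJ)/def2-SVP in the gas phase.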